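Which bonds have to be made, and which broken, in `Fc1ccc([N:6]=[N+:4]=[N-:8])cc1.COB(OC)[CH:5]=[CH2:7]>>COB(OC)[C@@H:5]1[N:6](c2ccc(F)cc2)[N:4]=[N:8][CH2:7]1`? The new bonds are N6-C5 and N8-C7. N6, the nitrogen that bears the fluorinated ring, forms its new bond to C5, the carbon that bears boron, and the end nitrogen N8 forms its new bond to the end carbon C7. C5-C7 drops to a single bond, and N6-N4 drops to a single bond. No atom leaves: every atom of the two molecules ends up in the product, whose ring runs through C5, N6, N4, N8 and C7.

The step drawn here, read from left to right, is a 1,3-dipolar cycloaddition of an azide to an alkene.

What stands behind any energy for this step? The saddle point and the minima on both sides were optimised at B3LYP-D3(BJ)/def2-SVP, and at the saddle point the reacting atoms form a ring of five atoms. Every other level here is a single point on those structures. How high is the barrier at the level of the geometry, what does the whole step come to, and how far do those numbers differ at the other levels?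

Unless something else is named, an energy here is an electronic energy at B3LYP-D3(BJ)/def2-SVP in the gas phase and a barrier is counted from the separated molecules.

For the climb to the saddle point, the calculation gives a barrier of 9.0 kcal/mol above the separated molecules, in electronic energy at B3LYP-D3(BJ)/def2-SVP in the gas phase. The whole step carries a reaction energy that comes to -29.1 kcal/mol between the separate, relaxed molecules of the two sides, in electronic energy at B3LYP-D3(BJ)/def2-SVP in the gas phase.

A sceptic asks next what the dispersion term contributes. The next level, B3LYP/def2-SVP, leaves that term out. Its single point yields a barrier of 20.0 kcal/mol above the separated molecules, in electronic energy at B3LYP/def2-SVP//B3LYP-D3(BJ)/def2-SVP in the gas phase. For the whole step there stands a reaction energy that comes to -19.4 kcal/mol between the separate, relaxed molecules of the two sides, in electronic energy at B3LYP/def2-SVP//B3LYP-D3(BJ)/def2-SVP in the gas phase. At B3LYP-D3(BJ)/def2-SVP, in electronic energy, the D3(BJ) dispersion term lowers the barrier, counted from the separated molecules, by 11.0 kcal/mol.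

What does another functional do to the count, on the same basis set? The level to ask is PBE0-D3(BJ)/def2-SVP. Its single point yields a barrier of 9.3 kcal/mol above the separated molecules, in electronic energy at PBE0-D3(BJ)/def2-SVP//B3LYP-D3(BJ)/def2-SVP in the gas phase. The whole step comes out with a reaction energy that comes to -36.8 kcal/mol between the separate, relaxed molecules of the two sides, in electronic energy at PBE0-D3(BJ)/def2-SVP//B3LYP-D3(BJ)/def2-SVP in the gas phase. Set against B3LYP-D3(BJ)/def2-SVP, PBE0-D3(BJ)/def2-SVP//B3LYP-D3(BJ)/def2-SVP moves the barrier, counted from the separated molecules, by 0.3 kcal/mol: the two values count as about the same; both barriers are in electronic energy in the gas phase.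

And the basis set? Now the functional stays and the basis set changes, which gives PBE0-D3(BJ)/def2-TZVP. The saddle point here carries a barrier of 12.9 kcal/mol above the separated molecules, in electronic energy at PBE0-D3(BJ)/def2-TZVP//B3LYP-D3(BJ)/def2-SVP in the gas phase. For the whole step the single points yield a reaction energy that comes to -31.1 kcal/mol between the separate, relaxed molecules of the two sides, in electronic energy at PBE0-D3(BJ)/def2-TZVP//B3LYP-D3(BJ)/def2-SVP in the gas phase. Set against B3LYP-D3(BJ)/def2-SVP, PBE0-D3(BJ)/def2-TZVP//B3LYP-D3(BJ)/def2-SVP raises the barrier, counted from the separated molecules, by 3.9 kcal/mol; both barriers are in electronic energy in the gas phase.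

One last count remains to be asked for. The saddle point now carries a barrier of 13.3 kcal/mol above the separated molecules, in electronic energy at ωB97X-D/def2-SVP//B3LYP-D3(BJ)/def2-SVP in the gas phase. The whole step stands at a reaction energy that comes to -35.9 kcal/mol between the separate, relaxed molecules of the two sides, in electronic energy at ωB97X-D/def2-SVP//B3LYP-D3(BJ)/def2-SVP in the gas phase. Set against B3LYP-D3(BJ)/def2-SVP, ωB97X-D/def2-SVP//B3LYP-D3(BJ)/def2-SVP raises the barrier, counted from the separated molecules, by 4.3 kcal/mol; both barriers are in electronic energy in the gas phase.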